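Let us begin with what the forecaster could see, and what it could not. It saw the drawn structures and the bonds that change. It saw no number from the calculation. We write the step on the board: `c1c2n[c:4]([Cl:8])c(cc2ccc1)CNCc1ccccc1.[O-:5][c:2]1ccc(cc1)F>>[Cl-:8].c1cccc2c1cc([c:4](n2)[O:5][c:2]1ccc(F)cc1)CNCc1ccccc1`

As drawn, the step is an attack by an anionic nucleophile at a halogen-bearing aromatic carbon.

Reading the drawing, C4 bears Cl8 and is bonded to the ring nitrogen. The neighbouring ring carbon carries a side chain with a secondary amine. O5 is the anionic oxygen, bonded to C2 of the fluorinated ring. Between the two sides, C4-O5 forms, Cl8-C4 breaks, and Cl8 leaves as chloride.

Now we follow the forecaster's thinking. The forecaster reasoned that the ring nitrogen should take up much of the negative charge during attack, and that the fused benzo ring should spread it further. It thought C4 a good electrophilic site. The forecaster expected the amine hydrogen of the side chain to bind the phenoxide oxygen strongly in the reactants. That hold should raise the barrier, since the charge on oxygen would have to go over to the ring. The same hydrogen might recover part of that cost at the transition state by staying near the oxygen or by turning toward the departing chloride. The forecaster judged that the barrier should be above that of a weakly bound pair and should stay short of prohibitive. The forecaster pictured a central, adduct-like transition state. It expected C4-O5 to be largely formed there and clearly longer than a normal aryl ether bond. It expected Cl8-C4 to be noticeably stretched.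

Now we turn to the calculation. The source of both energies and geometries is the neural network potential OrbMol v2. From here on, the zero is the partners' complex, in gas-phase electronic energy, unless said otherwise.

We take the height of the climb, and the calculation gives a 13.6 kcal/mol barrier. The blind guess of 17.0 kcal/mol for the barrier lay 3.4 kcal/mol too high. For the energy of the whole step, we write down a reaction energy of -24.9 kcal/mol from start to end of the path, where the products remain together as one complex. The barrier is that of one starting conformer.

Next, the bond that forms: the optimised structures have a C4-O5 distance of 1.39 Å at the product end, and C4-O5 at 1.80 Å at the saddle. The guess of 1.85 Å for C4-O5 proved 0.05 Å too long.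

We need one more convention on the board. GFN2-xTB gave charges and Wiberg bond orders. Beside that length we can set a C4-O5 bond order of 0.47 at the saddle point, and the oxygen's bond to its own ring carbon shows a C2-O5 bond order of 1.20. Between the partners, the 4-fluorophenoxide has given up charge at the transition state, and the substrate has taken up charge at the transition state.

Turning to the bond that breaks, we read a Cl8-C4 bond order of 0.85 in the transition state. For its length the optimised structures have Cl8-C4 at 1.75 Å in the path's first minimum, and Cl8-C4 at 1.83 Å in the transition state. The guess of 2.12 Å for Cl8-C4 ended up 0.29 Å too long. The potential approximates ωB97M-V in def2-TZVPD. To agree with DFT on similar steps, the energy of the saddle point was lowered by three tenths of a kcal/mol.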